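`CCOC(=O)[C:5]1=[C:6](C)[CH2:2][O:3][C:1](=O)[CH2:4]1>>CCOC(=O)[C:5]([C:6](C)=[CH2:2])=[CH2:4].O=[C:1]=[O:3]`

`CC(=O)O[C:5]1=[C:6](C)[CH2:2][O:3][C:1](=O)[CH2:4]1>>CC(=O)O[C:5]([C:6](C)=[CH2:2])=[CH2:4].O=[C:1]=[O:3]`

The two reactions drawn here belong to one class: read from left to right, each is a retro-hetero-Diels-Alder loss of carbon dioxide from a 3,6-dihydro-2-pyranone to a diene.

Both reactions start from the same six-membered ring, which runs through C5, C6, C2, O3, C1 and C4. C1 is the carbonyl carbon, bonded to the ring oxygen O3 and to the methylene carbon C4. The other methylene carbon, C2, links O3 to C6. C5 and C6 share the ring double bond, and C6 carries a methyl group. In both reactions C4-C1 breaks and C2-O3 breaks, and no new bond forms between atoms that were apart. C4-C5 rises to a double bond, C6-C2 rises to a double bond, C5-C6 drops to a single bond, and O3-C1 rises to a double bond. The one group that is changed stands on C5. In the ethoxycarbonyl member it is an ethyl ester bonded to C5 through its carbonyl carbon; in the acetoxy member it is an acetate bonded to C5 through an oxygen atom. C5 belongs to neither breaking bond and is directly bonded to C4, one end of C4-C1. The products are carbon dioxide, from C1 and O3, and a diene built on C4, C5, C6 and C2, which retains the methyl group and the group on C5.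

The kind of energy and the medium stay the same throughout: electronic energy, in the gas phase; both members' barriers are counted from the reactant at its lowest located minimum; a gap is called only where it is larger than 1.0 kcal/mol; each structure is the one optimised at B3LYP-D3(BJ)/def2-SVP, whatever the level of its energy.

At M06-2X/def2-TZVP the barrier is 51.8 kcal/mol for the ethoxycarbonyl member and 46.2 kcal/mol for the acetoxy member, a gap of 5.6 kcal/mol with the acetoxy member as the lower.

At ωB97M-V/def2-TZVP the calculation gives 50.5 kcal/mol for the ethoxycarbonyl member and 44.5 kcal/mol for the acetoxy member; the acetoxy member's is the lower by 6.0 kcal/mol.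

The barriers move by -1.3 kcal/mol for the ethoxycarbonyl member and by -1.7 kcal/mol for the acetoxy member between M06-2X/def2-TZVP and ωB97M-V/def2-TZVP; the acetoxy member's barrier less the ethoxycarbonyl member's makes a gap of -5.6 kcal/mol before the change and of -6.0 kcal/mol after, a move of 0.4 kcal/mol.

With 387 pairs of 306 reactions of this class counted, the sizes of the moves have these medians: 1.5 kcal/mol for a barrier, 0.2 kcal/mol for a gap; for eight of ten gaps the move is 0.4 kcal/mol or less; of the 255 pairs whose gap is called at M06-2X/def2-TZVP, the order at ωB97M-V/def2-TZVP is the same in 243, the reverse in none and too close to call in 12; the count takes in this pair too.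

Turning to a further pair of the class, the gap at ωB97M-V/def2-TZVP is estimated as the gap at M06-2X/def2-TZVP, plus or minus 0.4 kcal/mol in eight cases of ten; the barriers themselves move at least twice as far: 1.5 kcal/mol in the median against 0.2 kcal/mol; none of these numbers says how accurate either level is.

This pair's gap moves by 0.4 kcal/mol, within the allowance of 0.4 kcal/mol; and the order stands: the lower barrier is the acetoxy member's at M06-2X/def2-TZVP and at ωB97M-V/def2-TZVP.

How often such an estimate holds was counted on some computed cases of the class; for further cases it may hold less often.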